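`N#C[C:4]([CH:2]=[CH2:1])=[CH2:6].C1CC1[CH:9]=[S:3]`

The ring in which the bonds change holds six atoms: C1, C2, C4 and C6 from one molecule, S3 and C9 from the other. The step as drawn is `N#C[C:4]([CH:2]=[CH2:1])=[CH2:6].C1CC1[CH:9]=[S:3]>>N#C[C:4]1=[CH:2][CH2:1][C@@H:9](C2CC2)[S:3][CH2:6]1`. As drawn, from left to right, this step is a hetero-Diels-Alder reaction of a diene with a thiocarbonyl compound. Partner A is `[CH2:1]=[CH:2][C:4](=[CH2:6])C#N`, which bears C1, C2, C4 and C6, and partner B is `[S:3]=[CH:9]C1CC1`, which bears S3 and C9.

The drawing settles the bookkeeping. Two bonds form, C1-C9 and C6-S3. The double bonds C1-C2, C4-C6 and C9-S3 each drop to a single bond, and C2-C4 rises to a double bond. The cyano group stands on C4, an inner carbon of the diene, and the cyclopropyl group stands on C9; C1 and C6 are methylene ends. The drawing leaves several questions open. How long are the two new contacts at the saddle point? Has one new bond come further than the other? Where between the two ends of the path does the saddle point lie? Does charge pass between the partners? How high is the climb, and where does the step end?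

The shape of the transition state is endo, with the cyclopropyl group as the reference. The optimised structure has C1-C9 at 2.29 Å and C6-S3 at 2.48 Å at the transition state. Against these stand C1-C9 at 1.55 Å at the product end of the path and C6-S3 at 1.85 Å.

How far has each bond come? Charges are IAO charges and bond orders are Wiberg bond orders in the IAO basis. Among the bonds being made, the saddle point carries a bond order of 0.32 for C1-C9 at the transition state and a bond order of 0.36 for C6-S3. In the calculation, C1-C9 stands at 32% of its change in bond order, and C6-S3 stands at 36% of its change in bond order. At the transition state, C6-S3 and C1-C9 are about equally far along. The bonds of the drawn starting molecules show a bond order of 1.48 for C9-S3 at the transition state, a bond order of 1.56 for C1-C2 and a bond order of 1.47 for C4-C6. Between the inner carbons of the diene stands a bond order of 1.27 for C2-C4.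

Where does this place the saddle point on the path? On average the two forming bonds stand at 34% of their change in bond order, and the transition state is early. As for the course of the step, the path runs in one stage.

Which partner gives up charge, and how much? Partner A has given up 0.04 e of charge at the transition state, and partner B has taken up 0.04 e of charge at the transition state.

That leaves the height of the climb. Energies are given in electronic energy at B3LYP-D3(BJ)/def2-SVP in the gas phase and a barrier is counted from the separated molecules, unless something else is named. With the saddle point and the minima on both sides kept as optimised at B3LYP-D3(BJ)/def2-SVP, the barrier in electronic energy above the separated molecules in the gas phase comes to 4.4 kcal/mol at B3LYP-D3(BJ)/def2-SVP, 7.3 kcal/mol at B3LYP-D3(BJ)/def2-TZVP, 7.5 kcal/mol at M06-2X/6-31G(d) and 2.8 kcal/mol at PBE0-D3(BJ)/def2-SVP. For a continuum treatment of a polar medium, going from the gas phase to the SMD (solvation model based on density) continuum model of acetonitrile at B3LYP-D3(BJ)/def2-SVP, in electronic energy, moves the barrier, counted from the separated molecules, by 0.1 kcal/mol: the two values count as about the same.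

And where does the step end? The six-membered product `N#CC1=CC[C@@H](C2CC2)SC1` lies at the close of the path, with a reaction energy that comes to -39.4 kcal/mol between the separate, relaxed molecules of the two sides, in electronic energy at B3LYP-D3(BJ)/def2-SVP in the gas phase.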